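At the reactant end of the path stands the alkoxide `CCC([O-])(CC)C(=O)C(C)C`, and the step under study is `CC[C:1]([CH2:5]C)([O-:7])[C:4](C(C)C)=[O:8]>>CC[C:1](=[O:7])[C@:4](C(C)C)([CH2:5]C)[O-:8]`. The step drawn here, read from left to right, is an alpha-ketol rearrangement of an alkoxide, a carbon group passing from the carbinol carbon to the carbonyl carbon. The labels locate the change. C1 is the carbinol carbon: it bears the charged oxygen O7, an ethyl group, a second ethyl group whose methylene carbon is C5, and the bond to C4. C4 is the carbonyl carbon: it bears O8 and an isopropyl group. The ethyl group attached through C5 is the one that moves, and it moves between two neighbouring carbons, C1 and C4, which stay bonded to each other on both sides of the arrow. The isopropyl group on C4 and the other ethyl group on C1 keep their places in the drawing. One bond forms, C5-C4, and one breaks, C1-C5. O7-C1 rises to a double bond and C4-O8 drops to a single bond, so the formal negative charge passes from O7 to O8. On the left, O7 is the singly bonded, charged oxygen and O8 the carbonyl oxygen; on the right, the two have exchanged these roles. In the drawn product `CC[C:1](=[O:7])[C@@:4]([O-:8])([CH2:5]C)C(C)C`, C1 is a ketone carbon carrying one ethyl group, and C4 is a stereocentre bearing O8, the migrated ethyl group, the isopropyl group and C1.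

For what comes next, unless the sentence names something else, read every energy as electronic energy at B3LYP-D3(BJ)/ma-def2-SVP (with p functions on hydrogen) in a conductor-like polarizable continuum model of water and every barrier as measured from the minimum at the reactant end of the path; the geometries were optimised in that medium too. Likewise, by bond order is meant the Wiberg bond order in the IAO basis, by charge the IAO charge. The atom to watch along the path is C5, through its bonds to C1 and C4. 4% into the stretch of the path in which the bonds change, the electronic energy at B3LYP-D3(BJ)/ma-def2-SVP (with p functions on hydrogen) in a conductor-like polarizable continuum model of water stands at 7.3 kcal/mol above the minimum at the reactant end of the path; C5-C4 is 2.33 Å long (bond order 0.05), C1-C5 is 1.66 Å long (0.84). Where does the transition state lie? The transition state comes at 51% of the stretch of the path in which the bonds change. And how far have C1-C5 and C5-C4 moved at that saddle point? At the transition state the two forming and breaking bonds stand, on average, at 49% of their change in bond order; under 40% counts as early and over 60% as late, so it is central; the per cent of the stretch measures something else, the place on the way. How high does the path climb there? The climb comes out as an 18.6 kcal/mol barrier above the minimum at the reactant end of the path, in electronic energy at B3LYP-D3(BJ)/ma-def2-SVP (with p functions on hydrogen) in a conductor-like polarizable continuum model of water. Beside it stands a 22.5 kcal/mol barrier above the minimum at the reactant end of the path, in electronic energy at ωB97M-V/def2-TZVP//B3LYP-D3(BJ)/ma-def2-SVP (with p functions on hydrogen) in a conductor-like polarizable continuum model of water. Do C1-C5 and C5-C4 change together or one after the other? Along the path C5-C4 lags behind C1-C5. C1-C5 reaches half of its change at 39% of the stretch of the path in which the bonds change, and C5-C4 reaches half of its change at 62% of that stretch. The path runs in one stage. The bonds C5-C4 and C1-C5 are the ones to read again: 76% into the stretch of the path in which the bonds change, the electronic energy at B3LYP-D3(BJ)/ma-def2-SVP (with p functions on hydrogen) in a conductor-like polarizable continuum model of water stands at 14.1 kcal/mol above the minimum at the reactant end of the path; C5-C4 is 1.89 Å long (bond order 0.66), C1-C5 is 2.28 Å long (0.13). From the point at 76% of that stretch the energy has 12.3 kcal/mol yet to fall to the minimum at the product end of the path. The calculation gives a 1.8 kcal/mol reaction energy between the minima at the two ends of the path, in electronic energy at B3LYP-D3(BJ)/ma-def2-SVP (with p functions on hydrogen) in a conductor-like polarizable continuum model of water.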